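`COC(=O)C[C:6]1=[CH:8][C@@H:7]2O[C@H:5]1[CH:3]=[CH:2]2`

Which bonds have to be made and broken, with C7-C2 and C5-C3 at issue, in `COC(=O)C[C:6]1=[CH:8][C@@H:7]2O[C@H:5]1[CH:3]=[CH:2]2>>COC(=O)C[c:6]1[cH:8][cH:7]o[cH:5]1.[CH:2]#[CH:3]`?

The step drawn here, read from left to right, is a retro-Diels-Alder loss of an alkyne from a 7-oxanorbornadiene to a furan.

C7-C2 breaks and C5-C3 breaks. No new bond joins two atoms that stand apart on the left.

What is the molecule on the left? In `COC(=O)C[C:6]1=[CH:8][C@H:7]2[CH:2]=[CH:3][C@@H:5]1O2`, six carbons form a ring, C5, C6, C8, C7, C2 and C3, and one oxygen bridges C5 and C7. The ring holds two double bonds, C8-C6 and C3-C2.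

What sits at these atoms? C5 and C7 each carry one hydrogen beside the bridging oxygen, and C2, C3 and C8 carry one hydrogen each. C6 carries no hydrogen; it bears a methylene group linked to the methyl ester group.

What stands on the right? There are two molecules: the furan `COC(=O)C[c:6]1[cH:8][cH:7]o[cH:5]1`, a five-membered ring of the oxygen with C5, C6, C8 and C7, and ethyne `[CH:2]#[CH:3]`, made of C2 and C3 with their hydrogens.

How do the remaining bonds read? With the furan written in alternating bonds, C6-C5 rises to a double bond, C7-C8 rises to a double bond, and C8-C6 drops to a single bond. C3-C2 is a triple bond in ethyne.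

One set of geometries, optimised at B3LYP-D3(BJ)/def2-SVP, serves both levels; electronic energies in the gas phase are used throughout; reaction energies are differences between the separate, relaxed molecules of the two sides. The reaction energy of this step is 9.9 kcal/mol at B3LYP/def2-SVP, 15.7 kcal/mol at B3LYP-D3(BJ)/def2-SVP: a shift of +5.8 kcal/mol. Within the class, over 242 counted steps, the shift has its median at +7.0 kcal/mol; +5.5 kcal/mol to +10.2 kcal/mol holds eight of ten; among those counted, this step lies inside that span. As to a further step of the class, the estimate of the reaction energy at B3LYP-D3(BJ)/def2-SVP is the value at B3LYP/def2-SVP plus 7.0 kcal/mol, allowing 3.2 kcal/mol, that span's farthest reach from its median; such a margin covers the move from one level to the other and says nothing of the error left at the second. Worked on this step, 9.9 kcal/mol plus 7.0 kcal/mol makes 16.9 kcal/mol, against 15.7 kcal/mol at B3LYP-D3(BJ)/def2-SVP, a gap of 1.2 kcal/mol, inside the margin.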